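`[CH2:6]=[N+:7]=[N-:5].c1coc(C[C:4]#[CH:3])n1`

Student: What happens, bond by bond, when this diazo compound meets this alkyne?

Tutor: Let us start with the bonds and read them off the drawing. Two bonds have to form, C6-C3 and N5-C4, in this reaction: `[CH2:6]=[N+:7]=[N-:5].c1coc(C[C:4]#[CH:3])n1>>c1coc(C[C:4]2=[CH:3][CH2:6][N:7]=[N:5]2)n1`. Nothing is drawn as breaking outright. C6-N7 drops to a single bond, and C3-C4, a triple bond on the left, stands as a double bond on the right.

Take the left side part by part. In `[CH2:6]=[N+:7]=[N-:5]` the chain has three atoms, C6, N7 and N5, with N7 in the middle carrying the positive formal charge and N5 at the end carrying the negative one. C6 is a methylene end with two hydrogens. In `c1coc(C[C:4]#[CH:3])n1` the triple bond joins C3, which carries one hydrogen, to C4, which carries a methylene group. That methylene group links C4 to a five-membered ring of three carbons, one oxygen and one nitrogen. None of the atoms of that ring has a label, and it is drawn alike on both sides.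

Now the right side, `c1coc(C[C:4]2=[CH:3][CH2:6][N:7]=[N:5]2)n1`. The drawing holds a new five-membered ring. C4 bears N5 and the methylene group, C3 keeps its hydrogen, and C6 keeps both of its own.

As drawn, from left to right, this step is a 1,3-dipolar cycloaddition of a diazo compound to an alkyne.

Now for the numbers along the path. The level is B3LYP-D3(BJ)/def2-SVP in the gas phase, the energies are given in electronic energy and a barrier is counted from the complex of the two partners, unless something else is named. The bond orders are of Wiberg's kind, in the IAO basis.

Follow the path from the reactant end. Keep your eye on the pair C6-C3 and N5-C4: the point at 1% of the stretch of the path in which the bonds change has an electronic energy at B3LYP-D3(BJ)/def2-SVP in the gas phase of 8.8 kcal/mol above the complex of the two partners, with 2.62 Å for C6-C3 (bond order 0.07), 2.63 Å for N5-C4 (0.05).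

Next we want the top of the climb. Where does the transition state lie? The transition state lies at 29% of the stretch of the path in which the bonds change.

How high does it stand? The climb comes out as a 15.8 kcal/mol barrier at B3LYP-D3(BJ)/def2-SVP in the gas phase, in electronic energy, above the complex of the two partners. Beside it stands an 18.3 kcal/mol barrier at ωB97M-V/def2-TZVP//B3LYP-D3(BJ)/def2-SVP in the gas phase, in electronic energy, above the complex of the two partners.

How far have C6-C3 and N5-C4 come at that transition state? At the transition state the two forming bonds stand, on average, at 25% of their change in bond order; under 40% counts as early and over 60% as late, so it is early; the per cent of the stretch measures something else, the place on the way.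

Along the path the bonds change in one stage.

Then return to C6-C3 and N5-C4: the point at 96% of the stretch of the path in which the bonds change has an electronic energy at B3LYP-D3(BJ)/def2-SVP in the gas phase of 41.7 kcal/mol below the complex of the two partners, with 1.52 Å for C6-C3 (bond order 1.01), 1.60 Å for N5-C4 (0.96). The path goes on beyond the point at 96% of that stretch: the energy there is still 11.9 kcal/mol above the minimum at the product end of the path. The calculation gives a reaction energy of -53.6 kcal/mol at B3LYP-D3(BJ)/def2-SVP in the gas phase, in electronic energy, between the minima at the two ends of the path.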